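Look at the groups around the reacting atoms as you read this drawing: `CO[B:7](OC)[CH2:3][C:1](c1ccc(Br)cc1)=[O:4]>>CO[B:7](OC)[O:4][C:1](c1ccc(Br)cc1)=[CH2:3]`. What does B7 carry on the left? It carries two methoxy groups and the carbon C3, and that makes the starting material a boronic ester. C3 is a methylene carbon with two hydrogens, and its other neighbour is C1. And C1? It is a ketone carbon: it bears O4 by a double bond and, on its remaining side, a benzene ring of six carbons with a bromine para to the ketone. So the boron stands on the carbon next to the carbonyl group, and O4 has no bond to boron.

Now read the right-hand side. What has stayed? The two methoxy groups are still on B7, and the bromophenyl ring is still on C1, with its bromine in place. What is new? B7 now holds O4 in place of C3, so the boron carries three oxygens and the boronic ester has become a borate. O4 is singly bonded to C1 and to B7. C3 is now a methylene end, doubly bonded to C1, and it still has its two hydrogens.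

Count the neighbours, atom by atom. B7 has three on both sides, and so has C1. C3 gives up one neighbour, and O4 gains one. Nothing enters and nothing leaves, so the two sides are isomers: one molecule, one step, a boron passing from a carbon to an oxygen three atoms along the chain, counting both ends. How high is the saddle point between these two structures?

No structure was relaxed in a solvent: each number there rests on single points at the gas-phase geometries and is set against the gas phase; energies are electronic, at B3LYP-D3(BJ)/def2-SVP, the barrier counted from the minimum at the reactant end of the path; 0.5 kcal/mol or less counts as about the same. For the passage of boron from C3 to O4, the calculation gives a barrier of 28.8 kcal/mol in the gas phase. With the conductor-like model, acetonitrile lowers the barrier by 1.6 kcal/mol; toluene lowers it by 0.8 kcal/mol. With SMD, acetonitrile lowers the barrier by 1.3 kcal/mol; toluene lowers it by 0.4 kcal/mol: the second counts as about the same as in the gas phase. The conductor-like model and SMD lie within 0.5 kcal/mol of each other in the barrier, for each solvent. The charges are IAO charges. The labelled atoms are the boron B7, the methylene carbon C3, the ketone carbon C1 and the ketone oxygen O4: B7-O4 forms, B7-C3 breaks, C3-C1 rises to a double bond and C1-O4 drops to a single bond. At the transition state the labelled atoms bear about as much charge, signs aside, as at the reactant end of the path. In every 100 steps computed alike whose labelled atoms bear about as much charge, signs aside, at the transition state, acetonitrile in the conductor-like model lowers the barrier in 46, raises it in 18 and leaves it about the same in 36: this step belongs to the 46 with the lower barrier; in SMD acetonitrile lowers this step's barrier.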